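`Cl/[CH:9]=[CH:6]/[CH:8]=[CH2:2].O=C[CH:1]=[CH2:4]`

Six atoms make up the ring in which the bonds change: C2, C8, C6 and C9 of the diene `[CH2:2]=[CH:8]/[CH:6]=[CH:9]/Cl`, and C1 and C4 of the enal `[CH2:4]=[CH:1]C=O`. C2-C4 forms and C9-C1 forms, and the product `O=C[C@@H:1]1[CH2:4][CH2:2][CH:8]=[CH:6][C@H:9]1Cl` is a cyclohexene. C9 carries the chlorine, C1 carries the aldehyde group. In the drawn structures C2-C8 drops to a single bond, C6-C9 drops to a single bond, C4-C1 drops to a single bond, and C8-C6 rises to a double bond. The saddle point has the exo shape, with the diene s-cis.

How high is the barrier of this step? The question needs a convention before it can take a number: unless something else is named, an energy here is an electronic energy at ωB97M-V/def2-TZVP on geometries from B3LYP-D3(BJ)/def2-SVP in the gas phase, and a barrier is counted from the separated molecules.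

What does the bare climb come to? For the saddle point the calculation finds a barrier of 17.2 kcal/mol in electronic energy above the separated molecules at ωB97M-V/def2-TZVP//B3LYP-D3(BJ)/def2-SVP in the gas phase.

What does the vibrating molecule change? Zero-point energy is the vibrational energy that a molecule keeps even in its lowest vibrational state. With this term included, the same saddle point stands at a barrier of 19.4 kcal/mol in electronic energy with zero-point energy above the separated molecules at ωB97M-V/def2-TZVP//B3LYP-D3(BJ)/def2-SVP in the gas phase.

What does the enthalpy say? Here going from electronic energy to enthalpy at B3LYP-D3(BJ)/def2-SVP in the gas phase raises the barrier, counted from the separated molecules, by 1.2 kcal/mol. The computed value is a barrier of 18.4 kcal/mol in enthalpy above the separated molecules at ωB97M-V/def2-TZVP//B3LYP-D3(BJ)/def2-SVP in the gas phase.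

Where does the free energy put the same point? In the harmonic treatment, going from electronic energy to free energy (harmonic, 1 atm) at B3LYP-D3(BJ)/def2-SVP in the gas phase raises the barrier, counted from the separated molecules, by 15.0 kcal/mol. That leads to a barrier of 32.2 kcal/mol in free energy (harmonic, 1 atm) above the separated molecules at ωB97M-V/def2-TZVP//B3LYP-D3(BJ)/def2-SVP in the gas phase.

Does the treatment of the low modes matter? Handled after Grimme, the frequencies yield a barrier of 32.6 kcal/mol in free energy (low modes after Grimme, 1 atm) above the separated molecules at ωB97M-V/def2-TZVP//B3LYP-D3(BJ)/def2-SVP in the gas phase.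

What remains is the standard state. With the low modes after Grimme the result is a barrier of 30.7 kcal/mol in free energy (low modes after Grimme, 1 M) above the separated molecules at ωB97M-V/def2-TZVP//B3LYP-D3(BJ)/def2-SVP in the gas phase. With all modes harmonic the saddle point shows a barrier of 30.3 kcal/mol in free energy (harmonic, 1 M) above the separated molecules at ωB97M-V/def2-TZVP//B3LYP-D3(BJ)/def2-SVP in the gas phase.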